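`COC(=O)C[C:1]#[N+:4][S-:7].NC(=O)[CH:5]=[CH2:3]`

The one position that varies in this reaction is the group on C1. Four groups are tried there: (methoxycarbonyl)methyl in `COC(=O)CC#[N+][S-]`, 4-chlorophenyl in `[S-][N+]#Cc1ccc(Cl)cc1`, propyl in `CCCC#[N+][S-]` and 2-fluorophenyl in `Fc1ccccc1C#[N+][S-]`. Each of these molecules meets the same alkene, `[CH2:3]=[CH:5]C(N)=O`, whose C5 carries the amide group and whose C3 is a methylene end.

What do all four members share? The (methoxycarbonyl)methyl member can stand as the model: `COC(=O)C[C:1]#[N+:4][S-:7].NC(=O)[CH:5]=[CH2:3]>>COC(=O)C[C:1]1=[N:4][S:7][C@H:5](C(N)=O)[CH2:3]1`. Two new bonds form in every member, C1-C3 and S7-C5. C3-C5 drops to a single bond, and C1-N4, triple as drawn in the reactant, is double as drawn in the product. N4 and S7 carry opposite formal charges as drawn in the reactant with the varied group; the product has none. The product of the model member, `COC(=O)CC1=NS[C@H](C(N)=O)C1`, holds a five-membered ring of three carbons, one nitrogen and one sulfur.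

Where does the difference between the members sit? The group hangs on C1, an atom of one of the new bonds, and the drawn structures give two sorts of attachment. In the 4-chlorophenyl and 2-fluorophenyl members a benzene ring is joined directly to C1; chlorine stands on the ring carbon opposite the point of attachment, and fluorine on the ring carbon next to it. In the propyl and (methoxycarbonyl)methyl members a methylene carbon is joined to C1; that carbon bears an ethyl group in the one and the ester group in the other.

How high is the climb to the transition state, and does it divide along these two sorts? The level is ωB97M-V/def2-TZVP//B3LYP-D3(BJ)/def2-SVP in the gas phase and the energies are given in electronic energy, unless something else is named; a barrier is counted from the separated molecules. Set the 4-chlorophenyl member beside the (methoxycarbonyl)methyl member: the barrier in electronic energy above the separated molecules at ωB97M-V/def2-TZVP//B3LYP-D3(BJ)/def2-SVP in the gas phase for the 4-chlorophenyl member, 5.7 kcal/mol, is higher than that for the (methoxycarbonyl)methyl member, 4.1 kcal/mol. The remaining two go side by side as well: the barrier in electronic energy above the separated molecules at ωB97M-V/def2-TZVP//B3LYP-D3(BJ)/def2-SVP in the gas phase for the propyl member, 4.7 kcal/mol, is lower than that for the 2-fluorophenyl member, 5.8 kcal/mol. Across the four, the calculation finds a range of 1.7 kcal/mol between the lowest and the highest value of the barrier in electronic energy above the separated molecules at ωB97M-V/def2-TZVP//B3LYP-D3(BJ)/def2-SVP in the gas phase in the series.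

What of the reaction energy, from one member to the next? In rising order of the reaction energy in electronic energy between the separate, relaxed molecules of the two sides at ωB97M-V/def2-TZVP//B3LYP-D3(BJ)/def2-SVP in the gas phase: the (methoxycarbonyl)methyl member, -55.2 kcal/mol; the 4-chlorophenyl member, -54.1 kcal/mol, and the 2-fluorophenyl member, -53.8 kcal/mol, about the same; the propyl member, -52.2 kcal/mol. Does the reaction energy go along with the barrier here?

Among the four members, in two of the three pairs that differ in both, the lower barrier in electronic energy above the separated molecules at ωB97M-V/def2-TZVP//B3LYP-D3(BJ)/def2-SVP in the gas phase goes with the lower reaction energy between the separate, relaxed molecules of the two sides, in the other one with the higher: the two do not go one way together.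

The next quantity is the length of the two new bonds at the saddle point. For the two members with a benzene ring on C1, the optimised structures have C1-C3 at 2.24 Å and S7-C5 at 2.82 Å at the transition state of the 4-chlorophenyl member, and C1-C3 at 2.22 Å and S7-C5 at 2.80 Å at the transition state of the 2-fluorophenyl member. For the two members with a methylene carbon on C1, they have C1-C3 at 2.19 Å and S7-C5 at 2.84 Å at the transition state of the (methoxycarbonyl)methyl member, and C1-C3 at 2.18 Å and S7-C5 at 2.81 Å at the transition state of the propyl member.

Bond orders come next: the bond orders are of Wiberg's kind, in the IAO basis, at B3LYP-D3(BJ)/def2-SVP. Where on the path does the transition state stand? The transition state is early in all four members. For the two members with a benzene ring, on average the two forming bonds stand at 25% of their change in bond order at the transition state of the 4-chlorophenyl member, and on average the two forming bonds stand at 26% of their change in bond order at the transition state of the 2-fluorophenyl member. For the two members with a methylene carbon, on average the two forming bonds stand at 26% of their change in bond order at the transition state of the (methoxycarbonyl)methyl member, and on average the two forming bonds stand at 26% of their change in bond order at the transition state of the propyl member.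

How evenly do the two new bonds change in each sort of member? The members with a benzene ring show a synchronicity of 0.85 at the transition state of the 4-chlorophenyl member and a synchronicity of 0.85 at the transition state of the 2-fluorophenyl member. The members with a methylene carbon show a synchronicity of 0.84 at the transition state of the (methoxycarbonyl)methyl member and a synchronicity of 0.84 at the transition state of the propyl member.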